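Start with the drawn molecules. In `FC(F)(F)[C:10]([CH:4]=[C:3]=[O:1])=[O:2]`, C10 bears the trifluoromethyl group and holds O2 as a carbonyl oxygen, C4 links C10 to C3, and C3 holds O1. The partner is `C[C:8]#[CH:7]` in the methyl member and `Cl[C:8]#[CH:7]` in the chloro member. Each is an alkyne with hydrogen on C7.

Where does the one change sit? The reaction as drawn for the methyl member is `FC(F)(F)[C:10]([CH:4]=[C:3]=[O:1])=[O:2].C[C:8]#[CH:7]>>C[c:8]1[o:2][c:10](C(F)(F)F)[cH:4][c:3](=[O:1])[cH:7]1`. Two bonds form, O2-C8 and C3-C7. The varied group therefore stands directly on C8, an atom that gains a bond, and it is a methyl group in one member and a chloro group in the other.

Which group should serve the reaction better? From these structures the forecaster reasoned that the trifluoromethyl group would pull density out of the whole conjugated chain. The alkyne would then serve as the electron donor. The forecaster judged methyl a clean donor that would push density toward C7. The forecaster judged chlorine ambivalent: its lone pairs would donate, but its inductive pull would weaken the alkyne as a donor overall. The forecaster expected the methyl member to have the lower barrier, by a gap of a stated size. Energies are given in electronic energy at ωB97M-V/def2-TZVP//B3LYP-D3(BJ)/def2-SVP in the gas phase, unless something else is named, and a barrier is counted from the separated molecules. The blind forecast that the methyl member would have the lower barrier holds: the barrier in electronic energy above the separated molecules at ωB97M-V/def2-TZVP//B3LYP-D3(BJ)/def2-SVP in the gas phase for the chloro member, 21.2 kcal/mol, is higher than that for the methyl member, 17.4 kcal/mol. On the size of the separation, the blind forecast of 2.0 kcal/mol for the gap by which the methyl member would lie below the other, both barriers taken in electronic energy above the separated molecules at ωB97M-V/def2-TZVP//B3LYP-D3(BJ)/def2-SVP in the gas phase, came out 1.8 kcal/mol too small, which counts as a hit.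

What does the exchange on C8 mean for the barrier itself? Going from the methyl member to the chloro member, the barrier in electronic energy above the separated molecules at ωB97M-V/def2-TZVP//B3LYP-D3(BJ)/def2-SVP in the gas phase of the chloro member lies 3.8 kcal/mol above that of the methyl member.

What do the two transition states look like? The charges are IAO charges and the bond orders are of Wiberg's kind, in the IAO basis, at B3LYP-D3(BJ)/def2-SVP. The bond that touches the changed atom comes up for inspection now: O2-C8 at the transition state of the methyl member, 2.39 Å, is longer than that bond at the transition state of the chloro member, 2.34 Å. At the hydrogen-bearing end of the alkyne stands the other new bond: C3-C7 at the transition state of the methyl member, 1.96 Å, is shorter than that bond at the transition state of the chloro member, 2.00 Å.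

How do the two bonds stand within each member? In the methyl case, at the transition state of the methyl member, O2-C8 is less advanced than C3-C7. In the chloro case, C3-C7 is further along than O2-C8 at the transition state of the chloro member. Along the path, the transition state is early in both members.

What charge sits on the atom carrying the group? At C8, the charge on C8 at the transition state of the methyl member, 0.16 e, is more positive than that at the transition state of the chloro member, 0.04 e. For the other reacting atoms, the two members are about the same in the charge on O2, the charge on C3 and the charge on C7, all at the transition state.

Where does the step end? The products are the rings `Cc1cc(=O)cc(C(F)(F)F)o1` and `O=c1cc(Cl)oc(C(F)(F)F)c1`, and the reaction energy in electronic energy between the separate, relaxed molecules of the two sides at ωB97M-V/def2-TZVP//B3LYP-D3(BJ)/def2-SVP in the gas phase for the chloro member, -61.4 kcal/mol, is lower than that for the methyl member, -58.6 kcal/mol.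

How far do the two barriers hang on the method? The barrier in electronic energy above the separated molecules at B3LYP-D3(BJ)/def2-SVP in the gas phase for the chloro member, 13.2 kcal/mol, is higher than that for the methyl member, 9.8 kcal/mol.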